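Let us put the two molecules on the board and look at what sits on each reacting atom. Here is `Br[C:4]#[N+:5][O-:2]`: the bromine sits on C4, C4 is bonded to N5, and N5 is bonded to O2, which carries the formal negative charge. Beside it we draw `COC(=O)[C:7]1=[CH:1]CCC1=O`, a five-membered ring with a double bond between C7 and C1. C7 carries the methoxycarbonyl group and stands next to the ring ketone. C1 carries one hydrogen and stands next to a methylene group of the ring.

Each end of the first molecule can meet either end of the double bond, and that gives us a fork. In one direction C4-C1 forms and O2-C7 forms, as in `Br[C:4]#[N+:5][O-:2].COC(=O)[C:7]1=[CH:1]CCC1=O>>COC(=O)[C@@:7]12C(=O)CC[C@@H:1]1[C:4](Br)=[N:5][O:2]2`. We call this the methoxycarbonyl-bearing carbon at oxygen path. In the other direction C4-C7 forms and O2-C1 forms, as in `Br[C:4]#[N+:5][O-:2].COC(=O)[C:7]1=[CH:1]CCC1=O>>COC(=O)[C@@:7]12C(=O)CC[C@@H:1]1[O:2][N:5]=[C:4]2Br`. That one we call the methoxycarbonyl-bearing carbon at carbon path. On both paths C7-C1 drops to a single bond and C4-N5 drops to a double bond, in the same step. At both transition states the reacting atoms form a ring of five atoms, and in both a carbonyl group is s-cis to the reacting double bond beside it.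

What would one expect from the structures alone? The forecaster reasoned that the bromine-bearing C4 should bond to C1 and keep away from C7 with its two carbonyl neighbours. The forecaster argued that the occupied orbital of the alkene should have its larger lobe at C1. Both arguments should put C4 on C1 and O2 on C7. The forecaster expected that the methoxycarbonyl-bearing carbon at oxygen path would have the lower barrier. The forecaster guessed how wide the gap between the two barriers would be.

The level is ωB97M-V/def2-TZVP//B3LYP-D3(BJ)/def2-SVP in the gas phase and the energies are given in electronic energy, unless something else is named; a barrier is counted from the separated molecules. The blind forecast that the methoxycarbonyl-bearing carbon at oxygen path would have the lower barrier does not hold: the barrier in electronic energy above the separated molecules at ωB97M-V/def2-TZVP//B3LYP-D3(BJ)/def2-SVP in the gas phase on the methoxycarbonyl-bearing carbon at oxygen path, 9.0 kcal/mol, is higher than that on the methoxycarbonyl-bearing carbon at carbon path, 7.0 kcal/mol. As for the width of the gap, the blind forecast of 3.0 kcal/mol for the gap by which the methoxycarbonyl-bearing carbon at oxygen path would lie below the other, both barriers taken in electronic energy above the separated molecules at ωB97M-V/def2-TZVP//B3LYP-D3(BJ)/def2-SVP in the gas phase, came out 5.0 kcal/mol too large.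

We now walk each path to its saddle point and read the two forming bonds there. Bond orders are Wiberg bond orders in the IAO basis, at B3LYP-D3(BJ)/def2-SVP. The optimised structure with C4 on C1 has 2.15 Å for C4-C1 and 2.45 Å for O2-C7 at the transition state of the methoxycarbonyl-bearing carbon at oxygen path. The optimised structure with C4 on C7 has 2.29 Å for C4-C7 and 2.18 Å for O2-C1 at the transition state of the methoxycarbonyl-bearing carbon at carbon path.

Now we set the two paths next to each other. The methoxycarbonyl-bearing carbon at carbon path is favoured over the methoxycarbonyl-bearing carbon at oxygen path, of the paths computed. In the calculation, the barrier in electronic energy above the separated molecules at ωB97M-V/def2-TZVP//B3LYP-D3(BJ)/def2-SVP in the gas phase of the methoxycarbonyl-bearing carbon at oxygen path lies 2.0 kcal/mol above that of the methoxycarbonyl-bearing carbon at carbon path.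

Where do the two saddle points differ? We begin with their position along the path. The transition state is early in both paths. Next we ask how far the forming bonds have come. The mean share of their change in bond order that the two forming bonds have made at the transition state of the methoxycarbonyl-bearing carbon at carbon path, 26%, and that at the transition state of the methoxycarbonyl-bearing carbon at oxygen path, 24%, are about the same. The remaining question on the geometry is how evenly the two forming bonds move. The synchronicity at the transition state of the methoxycarbonyl-bearing carbon at carbon path, 0.89, is larger than that at the transition state of the methoxycarbonyl-bearing carbon at oxygen path, 0.69.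

We also look at what lies at the end of each path. One product is `COC(=O)[C@]12ON=C(Br)[C@H]1CCC2=O`, and the calculation assigns it a reaction energy of -50.8 kcal/mol in electronic energy between the separate, relaxed molecules of the two sides at ωB97M-V/def2-TZVP//B3LYP-D3(BJ)/def2-SVP in the gas phase on the methoxycarbonyl-bearing carbon at oxygen path. The other is `COC(=O)[C@@]12C(=O)CC[C@@H]1ON=C2Br`, with a reaction energy of -51.8 kcal/mol in electronic energy between the separate, relaxed molecules of the two sides at ωB97M-V/def2-TZVP//B3LYP-D3(BJ)/def2-SVP in the gas phase on the methoxycarbonyl-bearing carbon at carbon path.

One last look at the barriers, now on the level of the geometries. The barrier in electronic energy above the separated molecules at B3LYP-D3(BJ)/def2-SVP in the gas phase on the methoxycarbonyl-bearing carbon at oxygen path, 3.3 kcal/mol, is higher than that on the methoxycarbonyl-bearing carbon at carbon path, 2.2 kcal/mol.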